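`O=[S@:8]1[O:4][CH2:1][CH:6]=[CH:9][C@H:5]1C1CC1`

The ring of atoms in which the bonds change runs from S8 through O4, C1, C6, C9 and C5 and returns to S8. The reaction as drawn is `O=[S@:8]1[O:4][CH2:1][CH:6]=[CH:9][C@H:5]1C1CC1>>O=[S:8]=[O:4].C1CC1/[CH:5]=[CH:9]/[CH:6]=[CH2:1]`.

What is the molecule on the left? It is `O=[S@:8]1[O:4][CH2:1][CH:6]=[CH:9][C@H:5]1C1CC1`, a six-membered ring that holds sulfur and oxygen side by side. S8 is bonded to O4 and to C5, O4 is bonded to C1, and C1 is bonded to C6. C6 and C9 share the one carbon-carbon double bond of this ring, and C9 is bonded to C5.

What stands on the right? There are two molecules: sulfur dioxide, `O=S=O`, and the diene `[CH2:1]=[CH:6]/[CH:9]=[CH:5]/C1CC1`, an open chain that runs C5, C9, C6, C1 and carries two carbon-carbon double bonds.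

The step drawn here, read from left to right, is a retro-hetero-Diels-Alder loss of sulfur dioxide from a sultine to a diene.

Which bonds break? C5-S8 breaks, and C1-O4 breaks. These two bonds are the links between the sulfur-oxygen part of the ring and its carbon chain, so the one ring gives two molecules. No pair of atoms that stands apart on the left is bonded on the right.

What becomes of the bonds that stay? In the carbon chain, C5-C9 rises to a double bond. C6-C1 rises to a double bond. C9-C6 drops to a single bond. O4 stays on S8, and O4-S8 rises to a double bond.

What does this step bear at the reacting atoms? C5 carries the cyclopropyl group and one hydrogen, and it is the one carbon of the ring with a substituent. C9 and C6 each carry one hydrogen. C1 is a methylene end, bonded to O4 and C6 on the left and doubly bonded to C6 on the right. S8 carries a second oxygen outside the ring, doubly bonded and without a label, and this oxygen leaves with S8 and O4. S8 and C5 are both drawn as stereocentres. The diene is drawn trans at C5-C9, and the cyclopropyl group stays on C5, at the end of the chain opposite the methylene end.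

What shape do the reacting atoms take? At the saddle point they form a ring of six atoms, and the shape is endo.

How far a bond has come means the share that it has made of its change in Wiberg bond order between the path's two ends; energies are electronic, at B3LYP-D3(BJ)/def2-SVP, in the gas phase, counted from the minimum at the reactant end of the path. This step's barrier is 20.6 kcal/mol and its reaction energy +6.4 kcal/mol. The saddle point has C5-S8 at 2.32 Å (bond order 0.37) and C1-O4 at 1.90 Å (bond order 0.46).

On the mean the two breaking bonds have come 55% of their way at the saddle point; the 276 steps of its class computed alike show a median of 55%, eight of ten between 53% and 57%: this step lies inside that span. Halved at the median of their reaction energies, +7.3 kcal/mol, these steps show a median of 54% at the saddle points of the less uphill half and of 56% in the other half: in this class the bonds have come less far at the saddle points of the less uphill steps; this step is of the less uphill half. Beside two other classes computed alike, from the most downhill on, each with its median reaction energy and the median of how far the bonds have come at its saddle points: a hydride shift from boron to carbon in the Lewis adduct of a borane and a carbonyl compound, 238 steps: -37.7 kcal/mol, 9%; a haloboration of an alkyne, boron and the halogen adding to one side over four centres, 35 steps: -12.2 kcal/mol, 41%; this step's class, 276 steps: +7.3 kcal/mol, 55%. In this step's class the bonds have come within 2 points of the class's median in eight of ten or more of the steps: so much to allow for on a next step of the class; less far the less uphill that next step is.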